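Start with what you can read off the drawing: `C[C:1](=[CH2:2])[C:8](F)=[CH2:7].Clc1ccccc1[CH:4]=[O:6]>>C[C:1]1=[C:8](F)[CH2:7][O:6][C@@H:4](c2ccccc2Cl)[CH2:2]1`. In the left-hand molecule, C1 carries a methyl group and C8 carries a fluorine, while C2 and C7 are the two methylene ends. In the second molecule, C4 is the aldehyde carbon, double-bonded to O6 and attached to a benzene ring that has a chlorine on the neighbouring ring carbon.

The step drawn here, read from left to right, is a hetero-Diels-Alder reaction of a diene with a heterodienophile.

Which bonds must change? C2-C4 and C7-O6 are the two new bonds. C1-C8 rises to a double bond, while C2-C1, C8-C7 and C4-O6 each drop to a single bond. The transition state here is the endo one, and its reacting atoms form a ring of six atoms.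

How high should the climb be? The forecaster judged the aldehyde an unactivated partner with no acid present. It reasoned that the methyl group and the fluorine would do little to lower the barrier directly, since neither stood on a terminal carbon. The forecaster concluded that such additions of aldehydes should have barriers above those of all-carbon cases. It reasoned that the strong carbonyl pi bond and one further pi bond would be traded for two sigma bonds. It expected the aryl ring to lose its conjugation with the carbonyl. The forecaster concluded that the step should run clearly downhill by less than all-carbon cases.

What does the calculation say? Unless something else is named, barriers are counted from the separated molecules and given in electronic energy, in the gas phase, at ωB97M-V/def2-TZVP//B3LYP-D3(BJ)/def2-SVP. The climb comes out as a barrier that comes to 23.9 kcal/mol in electronic energy above the separated molecules at ωB97M-V/def2-TZVP//B3LYP-D3(BJ)/def2-SVP in the gas phase. The blind forecast of 31.0 kcal/mol for the barrier in electronic energy above the separated molecules at ωB97M-V/def2-TZVP//B3LYP-D3(BJ)/def2-SVP in the gas phase came out 7.1 kcal/mol too high.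

Now walk through the kinds of energy with me. Next comes a barrier that comes to 25.2 kcal/mol in electronic energy with zero-point energy above the separated molecules at ωB97M-V/def2-TZVP//B3LYP-D3(BJ)/def2-SVP in the gas phase.

The enthalpy of activation is the heat content of the saddle point minus that of the starting molecules, with zero-point and thermal motion included. For this kind you read a barrier that comes to 24.6 kcal/mol in enthalpy above the separated molecules at ωB97M-V/def2-TZVP//B3LYP-D3(BJ)/def2-SVP in the gas phase.

And free energy? Here you meet a barrier that comes to 38.5 kcal/mol in free energy (harmonic, 1 atm) above the separated molecules at ωB97M-V/def2-TZVP//B3LYP-D3(BJ)/def2-SVP in the gas phase. Change the treatment of the low modes and you have a barrier that comes to 39.5 kcal/mol in free energy (low modes after Grimme, 1 atm) above the separated molecules at ωB97M-V/def2-TZVP//B3LYP-D3(BJ)/def2-SVP in the gas phase. Switch the standard state as well and you find a barrier that comes to 37.6 kcal/mol in free energy (low modes after Grimme, 1 M) above the separated molecules at ωB97M-V/def2-TZVP//B3LYP-D3(BJ)/def2-SVP in the gas phase. Its harmonic partner is a barrier that comes to 36.6 kcal/mol in free energy (harmonic, 1 M) above the separated molecules at ωB97M-V/def2-TZVP//B3LYP-D3(BJ)/def2-SVP in the gas phase.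

From where do you count? The two partners can also sit together as a complex, and that gives you a second zero. From that zero you get a barrier that comes to 28.7 kcal/mol in electronic energy above the complex of the two partners at ωB97M-V/def2-TZVP//B3LYP-D3(BJ)/def2-SVP in the gas phase. In free energy, the same zero gives a barrier that comes to 30.8 kcal/mol in free energy (low modes after Grimme, 1 atm) above the complex of the two partners at ωB97M-V/def2-TZVP//B3LYP-D3(BJ)/def2-SVP in the gas phase.

How far apart do the two zeros lie?

Counted from the complex of the two partners the barrier in electronic energy at B3LYP-D3(BJ)/def2-SVP in the gas phase is 6.8 kcal/mol higher than counted from the separated molecules. The depth of the complex is no sharp number here: in a double-zeta basis close partners borrow each other's basis functions, and that lowers both the complex and the transition state by a few kcal/mol against the separated molecules.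

Where does the step lead? The path has a reaction energy of -16.4 kcal/mol in electronic energy between the minima at the two ends of the path at ωB97M-V/def2-TZVP//B3LYP-D3(BJ)/def2-SVP in the gas phase. The calculation also holds a reaction energy of -13.8 kcal/mol in electronic energy between the minima at the two ends of the path at B3LYP-D3(BJ)/def2-SVP in the gas phase. The two sides show a reaction energy of -25.9 kcal/mol in electronic energy between the separate, relaxed molecules of the two sides at ωB97M-V/def2-TZVP//B3LYP-D3(BJ)/def2-SVP in the gas phase. The blind forecast of -17.0 kcal/mol for the reaction energy in electronic energy between the separate, relaxed molecules of the two sides at ωB97M-V/def2-TZVP//B3LYP-D3(BJ)/def2-SVP in the gas phase came out 8.9 kcal/mol too high.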